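The bonds that change are read off the drawn reaction `C/[C:7]([C:5]([CH:1]=O)=[CH2:9])=[C:2](\N)O>>C[C:7](=[C:5]=[CH2:9])[C:2](N)(O)[CH:1]=O`. The reactant is a conjugated diene carrying a formyl group, a methyl group and a terminal carbon that bears an amino group and a hydroxyl group. The product is an allene. C2-C1 forms and C5-C1 breaks, so the formyl group migrates along the carbon chain.

The IAO charges on the labelled atoms, at B3LYP-D3(BJ)/def2-SVP, in e, each at the reactant end of the path, at the transition state and at the product end: C1 0.26, 0.19, 0.25; C5 -0.04, -0.07, 0.01; C7 -0.18, 0.03, -0.05; C2 0.35, 0.29, 0.29; C9 -0.31, -0.31, -0.33. C7 is the methyl-bearing carbon of the chain, placed between the carbon that releases the formyl group and the carbon that receives it, and on the way to the transition state C7 has become more positive by 0.21 e: the largest such shift among the labelled atoms.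

Once more in the order reactant end of the path, transition state, product end, the bonds that change have these Wiberg orders (IAO basis, at B3LYP-D3(BJ)/def2-SVP): C2-C1 0.00, 0.53, 0.90; C5-C1 1.08, 0.50, 0.02; C7-C5 1.14, 1.24, 1.86; C5-C9 1.64, 1.96, 1.98; C2-C7 1.46, 1.08, 0.92. The migrating formyl carbon is held at the transition state by both of its partners, and these atoms close a four-membered ring with the methyl-bearing carbon, while the terminal methylene carbon stays outside that ring. Over the bonds that form or break (C2-C1 and C5-C1), and not over those that only change their order, the synchronicity at the transition state comes to 0.97; at 1 all of them would have gone through the same share of their change in bond order. In the reactant drawing C7 has a double bond toward the carbon with the amino and hydroxyl groups; in the product drawing its double bond belongs to the allene unit. Added up over the changing bonds that end at one atom, the Wiberg orders at the reactant end of the path, at the transition state and at the product end come to: C7 (C7-C5 and C2-C7): 2.60, 2.32, 2.78, lowest at the transition state.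

For this migration of the formyl group from C5 to C2 the calculation gives a barrier in electronic energy above the minimum at the reactant end of the path at ωB97M-V/def2-TZVP//B3LYP-D3(BJ)/def2-SVP in the gas phase that comes to 75.6 kcal/mol.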